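How high is the barrier of the step on our board today, `c12CCCN(C(=O)N(C[CH:5]=[CH2:6])c3ncn(C)[c:8]3)c2nc(cc1)C=O>>C1N(C(N2CCCc3ccc(C=O)nc23)=O)c2ncn([c:8]2[C@H:5]1[CH2:6])C`? Let us read the drawing line by line. In kind, the step is an attack of an aryl radical on an allyl group that makes a five-membered ring. On the left, C8 is a carbon of the methylated ring with two nitrogens, and it carries the unpaired electron. It sits between the methylated nitrogen and a ring carbon. That ring carbon bears a nitrogen with two further groups: the allyl group, whose inner carbon is C5 and whose terminal carbon is C6, and a carbonyl group that links to a second ring system carrying an aldehyde group. On the right, C5-C8 forms, and C6-C5 turns into a single bond. The unpaired electron now stands on C6, a methylene end on C5. The new ring in the product has five members.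

We ask two things of the transition state. How far apart are C5 and C8 there? And how far has C6-C5 stretched? The optimised structure shows a C5-C8 distance of 2.26 Å in the transition state. For the double bond of the allyl group, we compare a C6-C5 distance of 1.32 Å at the start of the path and a C6-C5 distance of 1.35 Å at the transition state. On the right of the arrow, we read a C6-C5 distance of 1.48 Å at the path's product end and a C5-C8 distance of 1.50 Å at the end of the path.

Now to the energies. Here, counting starts at the minimum at the start of the path, in gas-phase free energy (298 K and 1 atm, Grimme's treatment of low modes). The source of both geometries and energies is OrbMol v2, a neural network potential. The calculation gives this step a barrier of 13.7 kcal/mol. For the balance of the step, we have a reaction energy of -21.3 kcal/mol, from the first minimum to the last. The path was traced from a single starting conformer. The potential imitates ωB97M-V with def2-TZVPD.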